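What sits on the reacting atoms? In the diene `O=[N+]([O-])/[CH:8]=[CH:1]/[CH:5]=[CH2:6]`, C8 carries the nitro group, C6 is a bare methylene end, and C1 and C5 are the two inner carbons. In the dienophile `CC(=O)/[CH:7]=[CH:4]/C(F)(F)F`, C7 carries the acetyl group and C4 carries the trifluoromethyl group.

Which bonds can form between these two molecules? There are two ways to join the ends. In the meta pairing, C6-C7 and C8-C4 form, as in `O=[N+]([O-])/[CH:8]=[CH:1]/[CH:5]=[CH2:6].CC(=O)/[CH:7]=[CH:4]/C(F)(F)F>>CC(=O)[C@H:7]1[CH2:6][CH:5]=[CH:1][C@@H:8]([N+](=O)[O-])[C@@H:4]1C(F)(F)F`. In the ortho pairing, C6-C4 and C8-C7 form, as in `O=[N+]([O-])/[CH:8]=[CH:1]/[CH:5]=[CH2:6].CC(=O)/[CH:7]=[CH:4]/C(F)(F)F>>CC(=O)[C@H:7]1[C@@H:8]([N+](=O)[O-])[CH:1]=[CH:5][CH2:6][C@@H:4]1C(F)(F)F`. Either way, the reacting atoms form a ring of six atoms at the transition state. The drawn products agree on the remaining changes: C5-C1 rises to a double bond, while C6-C5, C1-C8 and C7-C4 each drop to a single bond. Each pairing comes in two forms, named by the acetyl group: endo has it pointing towards the diene's two inner carbons, exo has it pointing away from them. That makes four paths from the same two molecules, and the bonds alone cannot rank them.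

What might one anticipate from the structures alone? The forecaster reasoned that both partners were electron-poor and that the pairing would be mismatched. It reasoned, mistakenly, that the nitro group would drain density from C8 and leave C6 as the diene's better nucleophilic end, when in fact the nitro group makes that far carbon the electrophilic end. The forecaster argued that the acetyl and trifluoromethyl groups would make C4 the electrophilic end of the dienophile. From its mistaken view of the diene, the forecaster expected that the ortho pairing would suit the polarity of both partners by joining C6 to C4. The meta pairing would force C8 onto C4 in what was, on that view, a repulsive contact and would bring the nitro group against the trifluoromethyl group. The forecaster expected that an endo acetyl group would overlap with the developing diene pi system and give favourable electrostatic contact. The forecaster expected that the barriers would rise from the endo ortho path through the exo ortho path and the endo meta path to the exo meta path.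

What follows is electronic energy at ωB97M-V/def2-TZVP on geometries from B3LYP-D3(BJ)/def2-SVP in the gas phase wherever nothing else is named, with each barrier counted from the separated molecules. The blind forecast that the barriers would rise in the order the endo ortho path, the exo ortho path, the endo meta path and the exo meta path holds as far as the calculation tells them apart: in rising order of the barrier in electronic energy above the separated molecules at ωB97M-V/def2-TZVP//B3LYP-D3(BJ)/def2-SVP in the gas phase: the endo ortho path, 13.1 kcal/mol, and the exo ortho path, 13.7 kcal/mol, about the same; the exo meta path, 16.5 kcal/mol, and the endo meta path, 16.6 kcal/mol, about the same.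

How wide are the gaps? Across the four paths the calculation comes to a range of 3.5 kcal/mol between the lowest and the highest value of the barrier in electronic energy above the separated molecules at ωB97M-V/def2-TZVP//B3LYP-D3(BJ)/def2-SVP in the gas phase in the series. Within the endo pair, the barrier in electronic energy above the separated molecules at ωB97M-V/def2-TZVP//B3LYP-D3(BJ)/def2-SVP in the gas phase of the endo meta path lies 3.5 kcal/mol above that of the endo ortho path. And the two ortho paths? The barrier in electronic energy above the separated molecules at ωB97M-V/def2-TZVP//B3LYP-D3(BJ)/def2-SVP in the gas phase of the endo ortho path and that of the exo ortho path lie 0.6 kcal/mol apart, which counts as about the same. The endo ortho path and the exo ortho path lie too close to name a winner.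

A sceptic then wants a second reading of the same saddle points. The endo ortho path has a barrier of 4.8 kcal/mol in electronic energy above the separated molecules at B3LYP-D3(BJ)/def2-SVP in the gas phase on the endo ortho path. The exo ortho path has a barrier of 5.3 kcal/mol in electronic energy above the separated molecules at B3LYP-D3(BJ)/def2-SVP in the gas phase on the exo ortho path. The endo meta path has a barrier of 9.0 kcal/mol in electronic energy above the separated molecules at B3LYP-D3(BJ)/def2-SVP in the gas phase on the endo meta path. The exo meta path has a barrier of 9.0 kcal/mol in electronic energy above the separated molecules at B3LYP-D3(BJ)/def2-SVP in the gas phase on the exo meta path.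

What do these transition states look like? Here the bond orders are of Wiberg's kind, in the IAO basis and the charges are IAO charges, at B3LYP-D3(BJ)/def2-SVP. Take the endo ortho path: C6-C4 at the transition state of the endo ortho path, 2.12 Å, is shorter than C8-C7, 2.43 Å. At the transition state of the endo ortho path, C8-C7 is less advanced than C6-C4. The exo ortho path needs the same two questions. C8-C7 at the transition state of the exo ortho path, 2.45 Å, is longer than C6-C4, 2.11 Å. At the transition state of the exo ortho path, C8-C7 is less advanced than C6-C4. On the meta side the new bonds are C6-C7 and C8-C4. C6-C7 at the transition state of the endo meta path, 2.33 Å, is longer than C8-C4, 2.20 Å, and C6-C7 at the transition state of the exo meta path, 2.34 Å, is longer than C8-C4, 2.17 Å. Where on the path do these saddle points stand? The transition state is early in all four paths.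

Now the reaction energies. In rising order of the reaction energy in electronic energy between the separate, relaxed molecules of the two sides at ωB97M-V/def2-TZVP//B3LYP-D3(BJ)/def2-SVP in the gas phase: the exo ortho path, -50.7 kcal/mol; the endo ortho path, -47.6 kcal/mol, and the endo meta path, -47.3 kcal/mol, about the same; the exo meta path, -46.1 kcal/mol. Does the reaction energy go along with the barrier here?

Among the four paths, in every pair that differs in both, the lower barrier in electronic energy above the separated molecules at ωB97M-V/def2-TZVP//B3LYP-D3(BJ)/def2-SVP in the gas phase goes with the lower reaction energy between the separate, relaxed molecules of the two sides; in one further pair the barrier differs though the reaction energy does not.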